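In `CC/[CH:2]=[N+:4](/C)[O-:5]`, C2 carries an ethyl group and a hydrogen, N4 carries a methyl group and a formal positive charge, and O5 bears a formal negative charge. In `CO[CH:6]=[CH2:9]`, C6 carries a methoxy group and a hydrogen, while C9 is a bare methylene end. The reaction as drawn is `CC/[CH:2]=[N+:4](/C)[O-:5].CO[CH:6]=[CH2:9]>>CC[C@H:2]1[N:4](C)[O:5][C@H:6](OC)[CH2:9]1`. As drawn, from left to right, this step is a 1,3-dipolar cycloaddition of a nitrone to an alkene. C2-C9 and O5-C6 form as new bonds, and C2-N4 and C9-C6 each drop to a single bond. The product holds a ring of five atoms: C2, N4, O5, C6 and C9. The reacting atoms of the transition state form a ring of five atoms, in the endo form with methoxy as the reference group.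

The forecaster reasoned that the alkene was electron-rich and the nitrone only mildly electrophilic at carbon. The barrier should then lie near that of a simple nitrone and alkene. The ethyl group on C2 and the methyl group on N4 should add some cost on the way to the compact geometry. The forecaster judged that exchanging two pi bonds for two sigma bonds would release energy. It thought the lost nitrone conjugation and the cost of the new ring would temper that release.

How high is the saddle point? Here the level is ωB97M-V/def2-TZVP//B3LYP-D3(BJ)/def2-SVP in the gas phase, energies are told in electronic energy and a barrier is measured from the separated molecules, save where something else is named. The calculation gives a 14.0 kcal/mol barrier at ωB97M-V/def2-TZVP//B3LYP-D3(BJ)/def2-SVP in the gas phase, in electronic energy, above the separated molecules. The blind forecast of 12.0 kcal/mol for the barrier in electronic energy above the separated molecules at ωB97M-V/def2-TZVP//B3LYP-D3(BJ)/def2-SVP in the gas phase turned out 2.0 kcal/mol too low, which counts as a hit.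

The two partners also form a complex at the reactant end of the path, a second starting point for the count. From this complex the climb is a 19.0 kcal/mol barrier at ωB97M-V/def2-TZVP//B3LYP-D3(BJ)/def2-SVP in the gas phase, in electronic energy, above the complex of the two partners. The distance between the two zeros has its own value at the level of the geometries. Counted from the complex of the two partners the barrier in electronic energy at B3LYP-D3(BJ)/def2-SVP in the gas phase is 7.5 kcal/mol higher than counted from the separated molecules. Keep basis-set superposition in mind: with a double-zeta basis, partners that sit close use each other's basis functions, so the complex and the saddle point both come out a few kcal/mol too low relative to the separated molecules.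

The choice of level is the next question. On the geometries optimised at B3LYP-D3(BJ)/def2-SVP, the saddle point's and those of the minima on both sides, the barrier in electronic energy above the separated molecules in the gas phase comes to 7.9 kcal/mol at B3LYP-D3(BJ)/def2-SVP, 7.6 kcal/mol at B3LYP-D3(BJ)/6-31G(d), 13.9 kcal/mol at ωB97X-D/6-311+G(d,p), 10.5 kcal/mol at ωB97X-D/def2-SVP and 14.0 kcal/mol at ωB97M-V/def2-TZVP. A change of basis set within one functional comes first. Going from B3LYP-D3(BJ)/def2-SVP to B3LYP-D3(BJ)/6-31G(d)//B3LYP-D3(BJ)/def2-SVP, in electronic energy in the gas phase, moves the barrier, counted from the separated molecules, by 0.3 kcal/mol: the two values count as about the same. A change of functional brings the next shift. Going from B3LYP-D3(BJ)/def2-SVP to ωB97X-D/def2-SVP//B3LYP-D3(BJ)/def2-SVP, in electronic energy in the gas phase, raises the barrier, counted from the separated molecules, by 2.6 kcal/mol. The remaining pairing comes after it. Going from B3LYP-D3(BJ)/def2-SVP to ωB97X-D/6-311+G(d,p)//B3LYP-D3(BJ)/def2-SVP, in electronic energy in the gas phase, raises the barrier, counted from the separated molecules, by 6.0 kcal/mol.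

Continuum models of two solvents come last. Going from the gas phase to a conductor-like polarizable continuum model of toluene at B3LYP-D3(BJ)/def2-SVP, in electronic energy, raises the barrier, counted from the separated molecules, by 2.0 kcal/mol; going from the gas phase to the SMD (solvation model based on density) continuum model of toluene at B3LYP-D3(BJ)/def2-SVP, in electronic energy, raises the barrier, counted from the separated molecules, by 1.9 kcal/mol. The second solvent comes next. Going from the gas phase to a conductor-like polarizable continuum model of acetonitrile at B3LYP-D3(BJ)/def2-SVP, in electronic energy, raises the barrier, counted from the separated molecules, by 3.7 kcal/mol; going from the gas phase to the SMD (solvation model based on density) continuum model of acetonitrile at B3LYP-D3(BJ)/def2-SVP, in electronic energy, raises the barrier, counted from the separated molecules, by 3.3 kcal/mol.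

What remains is where the step leads. The geometry's own level gives a -25.9 kcal/mol reaction energy at B3LYP-D3(BJ)/def2-SVP in the gas phase, in electronic energy, between the minima at the two ends of the path. The path ends with a -31.9 kcal/mol reaction energy at ωB97M-V/def2-TZVP//B3LYP-D3(BJ)/def2-SVP in the gas phase, in electronic energy, between the minima at the two ends of the path. The calculation also finds a -36.9 kcal/mol reaction energy at ωB97M-V/def2-TZVP//B3LYP-D3(BJ)/def2-SVP in the gas phase, in electronic energy, between the separate, relaxed molecules of the two sides. The blind forecast of -27.0 kcal/mol for the reaction energy in electronic energy between the separate, relaxed molecules of the two sides at ωB97M-V/def2-TZVP//B3LYP-D3(BJ)/def2-SVP in the gas phase turned out 9.9 kcal/mol too high.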